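Two dienes meet one aldehyde, `[O:5]=[CH:2]Cc1cc(F)cc(F)c1`, whose carbonyl carbon C2 carries a methylene arm to a difluorophenyl ring. One diene is `[CH2:3]=[CH:1]/[CH:8]=[CH:9]/Br`, with a bromine on its end carbon C9; the other is `C=CC=C`, with a hydrogen in that place. Drawn out for the bromo member, the reaction is `Br/[CH:9]=[CH:8]/[CH:1]=[CH2:3].Fc1cc(F)cc(C[CH:2]=[O:5])c1>>Fc1cc(F)cc(C[C@H:2]2[CH2:3][CH:1]=[CH:8][C@@H:9](Br)[O:5]2)c1`. Two bonds form, C3-C2 and C9-O5, and a ring of six atoms closes in the product. The group that varies stands directly on an atom that gains a bond, and it stays on that carbon in the product.

What should a bromine on C9 do to the barrier? The forecaster pictured the carbon-carbon bond C3-C2 as running ahead of the carbon-oxygen bond. It expected positive character to gather toward C9, the end whose bond to oxygen would still be long. The forecaster reasoned that bromine would donate lone-pair density into that centre and stabilise it. It judged that a halogen would tend to slow such a cycloaddition, but that this stabilisation would count for more. The forecaster concluded that the bromo member should have the lower barrier, and it guessed a figure for the gap.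

Energies are given in electronic energy at ωB97M-V/def2-TZVP//B3LYP-D3(BJ)/def2-SVP in the gas phase and a barrier is counted from the separated molecules, unless something else is named. The blind forecast that the bromo member would have the lower barrier holds: the barrier in electronic energy above the separated molecules at ωB97M-V/def2-TZVP//B3LYP-D3(BJ)/def2-SVP in the gas phase for the bromo member, 22.1 kcal/mol, is lower than that for the hydrogen member, 23.6 kcal/mol. On the size of the gap, the blind forecast of 1.5 kcal/mol for the gap by which the bromo member would lie below the other, both barriers taken in electronic energy above the separated molecules at ωB97M-V/def2-TZVP//B3LYP-D3(BJ)/def2-SVP in the gas phase, came out exactly right, which counts as a hit. With bromine in place of hydrogen on C9, the barrier in electronic energy above the separated molecules at ωB97M-V/def2-TZVP//B3LYP-D3(BJ)/def2-SVP in the gas phase of the bromo member lies 1.5 kcal/mol below that of the hydrogen member.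

What does each transition state look like? By bond order is meant the Wiberg bond order in the IAO basis, by charge the IAO charge, at B3LYP-D3(BJ)/def2-SVP. Bromine stands on C9, and the bond that closes there is C9-O5. How does that bond stand beside C3-C2 in the bromo member? C3-C2 is further along than C9-O5 at the transition state of the bromo member. How evenly do the two forming bonds change? The synchronicity at the transition state of the bromo member, 0.64, is smaller than that at the transition state of the hydrogen member, 0.84. For the remaining measures of the two transition states, the two members are about the same in the mean share of their change in bond order that the two forming bonds have made, the charge on C3 and the charge on C2, all at the transition state.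

What charge sits on the two atoms of C9-O5? On the carbon, the charge on C9 at the transition state of the hydrogen member, -0.12 e, is more negative than that at the transition state of the bromo member, -0.09 e. On O5, the hydrogen member shows -0.46 e on O5 at the transition state of the hydrogen member, and the bromo member shows -0.48 e on O5 at the transition state of the bromo member.

Where does the step end? The reaction energy in electronic energy between the separate, relaxed molecules of the two sides at ωB97M-V/def2-TZVP//B3LYP-D3(BJ)/def2-SVP in the gas phase for the hydrogen member, -29.3 kcal/mol, is higher than that for the bromo member, -32.5 kcal/mol. The method that supplied the geometries has barriers of its own, and the barrier in electronic energy above the separated molecules at B3LYP-D3(BJ)/def2-SVP in the gas phase for the hydrogen member, 17.2 kcal/mol, is higher than that for the bromo member, 15.8 kcal/mol.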